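Where on its path does the saddle point of the step `[CH:6]#[N+:7][NH-:2].CO/[CH:4]=[CH:5]/[N+](=O)[O-]>>CO[C@H:4]1[NH:2][N:7]=[CH:6][C@@H:5]1[N+](=O)[O-]` lie, and where does that place the step among the others of its class? Two bonds have to be made: C6-C5 forms between the two carbon atoms named, and N2-C4 forms between a nitrogen and a carbon. No bond breaks entirely. C6-N7 drops from a triple to a double bond, and C5-C4 drops to a single bond. N7-N2 is drawn as a single bond on both sides of the arrow. The two reacting molecules are `[CH:6]#[N+:7][NH-:2]` and `CO/[CH:4]=[CH:5]/[N+](=O)[O-]`, and the one product is `CO[C@H:4]1[NH:2][N:7]=[CH:6][C@@H:5]1[N+](=O)[O-]`. As drawn, from left to right, this step is a 1,3-dipolar cycloaddition of a nitrile imine to an alkene.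

The nitrile imine is a chain of three heavy atoms, C6, N7 and N2. C6 is its carbon end and carries one hydrogen. N7 is the middle atom; it carries the formal positive charge and has no hydrogen. N2 is the nitrogen end; it carries one hydrogen and the formal negative charge. Neither end of the chain bears any substituent beyond its hydrogen.

The alkene has two carbon atoms, each with one hydrogen. C4 bears a methoxy group, attached through its oxygen. C5 bears a nitro group, attached through its nitrogen. As drawn, these two groups stand trans across the C5-C4 double bond.

The step joins the carbon end of the nitrile imine to the carbon that bears the nitro group, and the nitrogen end to the carbon that bears the methoxy group. In the product, C6, N7, N2, C4 and C5 make a ring of five atoms as drawn. Going round it, C6 is joined to N7 by a double bond, N7 to N2 by a single bond, N2 to C4, C4 to C5, and C5 to C6. N2 and C6 each keep their hydrogen, and N7 and N2 are drawn with no formal charge. C4 now holds the methoxy group, a hydrogen, N2 and C5. C5 holds the nitro group, a hydrogen, C4 and C6. Each of these two carbons is a stereocentre, drawn with a defined configuration. At the saddle point the reacting atoms C6, N7, N2, C4 and C5 form a ring of five atoms.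

At B3LYP-D3(BJ)/def2-SVP in the gas phase: electronic energies, counted from the complex of the two partners; a bond's progress is the share made of its change in Wiberg bond order between the path's two ends. 10.0 kcal/mol up to the saddle point, -50.9 kcal/mol from end to end of the path. The saddle point has C6-C5 at 2.27 Å (bond order 0.26) and N2-C4 at 2.37 Å (bond order 0.23). The 273 steps of its class, computed alike, have a median of 23% for how far the two forming bonds have come at the saddle point, and eight of ten lie between 19% and 26%; here it is 24% on the mean: this step lies inside that span. Cut in two at their median reaction energy, -56.0 kcal/mol, these steps part so: the more downhill half has its saddle points at a median of 22%, the other half at 25%: in this class the bonds have come less far at the saddle points of the more downhill steps; this step is of the less downhill half. Its class beside two others computed alike, in the order of their median reaction energies; each gives that median and the median of how far the bonds have come at the saddle points: this step's class, 273 steps: -56.0 kcal/mol, 23%; a 1,3-dipolar cycloaddition of an azide to an alkene, 434 steps: -21.0 kcal/mol, 35%; a [2+2] cycloreversion of a cyclobutanone to a ketene and an alkene, 32 steps: +22.7 kcal/mol, 52%. Eight of ten or more of the steps of this step's class keep within 4 points of its median; allow for as much on a next step of the class; less far the more downhill that next step is. For steps of this kind the more reliable ωB97M-V/def2-TZVP puts the reaction energy about 7 kcal/mol lower than B3LYP-D3(BJ)/def2-SVP does, which would make it about -58 kcal/mol for this step. At ωB97M-V/def2-TZVP the median reaction energy for this step's class would be about -63 kcal/mol in place of -56.0 kcal/mol.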